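`C[C:5](=[CH2:7])[CH2:2][S:1][C:8]#[N:4]`

N4-C7 has to be made and S1-C2 has to be broken in this reaction: `C[C:5](=[CH2:7])[CH2:2][S:1][C:8]#[N:4]>>C[C:5]([CH2:7][N:4]=[C:8]=[S:1])=[CH2:2]`. As drawn, from left to right, this step is a [3,3]-sigmatropic rearrangement of an allylic cyanate or thiocyanate to an isocyanate or isothiocyanate. The starting molecule `[CH2:7]=[C:5](C)[CH2:2][S:1][C:8]#[N:4]` is a small open chain with no ring in it. C2 is a methylene group with two hydrogens, and it holds the sulfur S1 on one side and C5 on the other. C5 carries a methyl group and is double-bonded to C7, a methylene end that also has two hydrogens. The methyl group is the only substituent on the three-carbon unit C2, C5, C7. S1 has a second bond, to C8, the carbon of the cyano group, and C8 is triple-bonded to the nitrogen N4. S1, C8 and N4 carry no hydrogen, and N4 is bonded to C8 alone. Read along the bonds, the chain runs N4, C8, S1, C2, C5, C7, so N4 and C7 are its two ends, and the new bond joins those ends. At the saddle point these six reacting atoms form a ring of six atoms. Four further bonds change order. C5-C7 drops to a single bond, and C2-C5 rises to a double bond. N4-C8 drops from a triple to a double bond, and C8-S1 rises to a double bond. In the product `[CH2:2]=[C:5](C)[CH2:7][N:4]=[C:8]=[S:1]`, C7 bears N4 and two hydrogens, C2 is the methylene end of the new double bond to C5, which keeps its methyl group, and C8 stands between N4 and S1 with a double bond to each. B3LYP-D3(BJ)/def2-SVP, gas phase, for energies, geometries and harmonic frequencies alike; in this class one molecule passes through the saddle point, and both barriers count from the reactant at its lowest located minimum. The energy that vibrations keep at absolute zero, the zero-point energy, differs between starting point and saddle point: that difference is added. A correction of -0.5 kcal/mol leads from 19.3 kcal/mol in electronic energy to 18.8 kcal/mol with zero-point energy. In the 168 reactions counted for this class the median correction is -0.9 kcal/mol, four in five from -1.4 kcal/mol to -0.6 kcal/mol. A margin of 0.5 kcal/mol around the electronic barrier less 0.9 kcal/mol took in at least four in five of these reactions: keep it for a further reaction. Here: 19.3 kcal/mol less 0.9 kcal/mol leaves 18.4 kcal/mol, against 18.8 kcal/mol computed: 0.4 kcal/mol apart, inside the margin. B3LYP-D3(BJ)/def2-SVP puts this step's electronic barrier too low: on the same geometries ωB97M-V/def2-TZVP gives 27.4 kcal/mol.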